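What could the forecaster see? It saw the structures and the bonds that change. It saw no number of any calculation: no energy, no length, no bond order. I start from the same place. The step as drawn is `N#CC[S@:2]([S:1][CH3:3])=[O:5]>>[CH2:3]=[S:1].N#CC[S:2][OH:5]`. As drawn, from left to right, this step is a syn elimination of a thiosulfinate over five centres, giving a thiocarbonyl compound and a sulfenic acid.

I read the left side. S2 carries the cyanomethyl group, O5 and S1. S1 carries C3, a methyl carbon, and H3 sits on C3. Now the right side. C3 and S1 stand alone as the thiocarbonyl compound. The former H3 sits on O5, and O5 stays on S2. H3-O5 forms. H3-C3 breaks. S1-S2 breaks. C3-S1 rises to a double bond. S2-O5 drops to a single bond. That is my inventory. I commit to it.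

Now the forecaster's reasoning. The forecaster pictured O5 reaching across a ring of five atoms to take H3 from C3 while S1-S2 let go. The forecaster reasoned that S1-S2 was a weak bond. It reasoned that this weakness would pull the barrier down. It argued that the pull would stay limited because H3 still had to pass to a rather weak base. The forecaster thought the cyanomethyl group on S2 would weaken S1-S2 slightly and nudge the barrier down a little. It pictured a transition state roughly midway along the path. It expected H3 in transit and S1-S2 stretched but unbroken at that point. The forecaster concluded with one value for the barrier and one length each for H3-C3 and S1-S2. It expected a central position on the path.

Now I turn to the calculation. One convention comes now: energies are given in enthalpy at PBE0-D3(BJ)/def2-TZVP//B3LYP-D3(BJ)/def2-SVP in the gas phase, unless something else is named, and a barrier is counted from the minimum at the reactant end of the path. How high is the climb? The calculation gives a 22.4 kcal/mol barrier in enthalpy above the minimum at the reactant end of the path at PBE0-D3(BJ)/def2-TZVP//B3LYP-D3(BJ)/def2-SVP in the gas phase. The blind forecast of 28.0 kcal/mol for the barrier in enthalpy above the minimum at the reactant end of the path at PBE0-D3(BJ)/def2-TZVP//B3LYP-D3(BJ)/def2-SVP in the gas phase came out 5.6 kcal/mol too high. Then the far end of the path. There I note a 24.2 kcal/mol reaction energy in enthalpy between the minima at the two ends of the path at PBE0-D3(BJ)/def2-TZVP//B3LYP-D3(BJ)/def2-SVP in the gas phase.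

Is the top a true saddle point? The optimised structure has a single imaginary frequency of 1191i cm-1. What carries that motion? Of the stretching of the three forming and breaking bonds in the imaginary mode, H3-C3 makes up 52%. Of the stretching of the three forming and breaking bonds in the imaginary mode, H3-O5 makes up 47%. Of the stretching of the three forming and breaking bonds in the imaginary mode, S1-S2 makes up 0%.

I take the lengths bond by bond. H3-C3 comes up now. The path opens with an H3-C3 distance of 1.11 Å at the reactant end of the path. The saddle point shows an H3-C3 distance of 1.41 Å at the transition state. The forecast of 1.35 Å for H3-C3 came out 0.06 Å too short, which counts as a hit.

Now the other breaking bond. The path opens with an S1-S2 distance of 2.22 Å at the reactant end of the path. The saddle point shows an S1-S2 distance of 2.59 Å at the transition state. The forecast of 2.50 Å for S1-S2 came out 0.09 Å too short, which counts as a hit.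

The forming bond remains. The saddle point has an H3-O5 distance of 1.20 Å, and the path closes with an H3-O5 distance of 0.99 Å at the product end of the path.

Lengths alone leave me short of a measure of progress. I need a yardstick: by bond order is meant the Wiberg bond order in the IAO basis, by charge the IAO charge, at B3LYP-D3(BJ)/def2-SVP. The bond order of H3-C3 at the transition state, 0.41, and that of S1-S2, 0.40, are about the same. The forming bond shows a bond order of 0.48 for H3-O5 at the transition state. The saddle point also carries a bond order of 1.42 for C3-S1 and a bond order of 1.11 for S2-O5.

Where does the charge sit? On S2 the path opens with a charge of 0.97 e on S2 at the reactant end of the path, and the saddle point carries a charge of 0.69 e on S2 at the transition state. On O5 the path opens with a charge of -0.77 e on O5 at the reactant end of the path, and the saddle point carries a charge of -0.63 e on O5 at the transition state.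

How far has each bond come? H3-C3 stands at 60% of its change in bond order. H3-O5 stands at 58% of its change in bond order. S1-S2 stands at 55% of its change in bond order. The three forming and breaking bonds have made 58% of their change in bond order on average. The calculation reports a synchronicity of 0.98 at the transition state. At the transition state, H3-O5, H3-C3 and S1-S2 are about equally far along. Along the path the bonds change in one stage. Along the path H3-C3 and H3-O5 change together.

My last question is the position of the saddle point on the path. The blind forecast that the transition state would be central holds: the saddle point is central.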